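A student asks: how high is the barrier for this ring closure, and how much does that number depend on the level of theory?

Let us start from the drawings, `C[CH:3]=[C:6]=O` and `COC[CH:1]=[O:2]`. In the first molecule, a ketene, C3 carries a methyl group and a hydrogen and is double-bonded to C6, and C6 carries the terminal oxygen. In the second molecule, C1 is the aldehyde carbon: it carries a hydrogen and a methoxymethyl group and is double-bonded to O2.

Now look at the product, `COC[C@H:1]1[C@@H:3](C)[C:6](=O)[O:2]1`. Going round its four-membered ring you meet C1, C3, C6 and O2, with the methoxymethyl group on C1, the methyl group on C3 and a carbonyl oxygen on C6. Reading the two sides against each other, C3-C1 forms and C6-O2 forms. C3-C6 drops to a single bond, and C1-O2 drops to a single bond.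

The saddle point between these two sides and the minima on both sides were optimised at B3LYP-D3(BJ)/def2-SVP in the gas phase. Every other level here is a single point on those geometries. That leaves three questions. How high is the barrier at the level of the optimisation? What do the other levels give for this saddle point? And how far does each of them stand from that first number?

One convention comes ahead of any energy: barriers are counted from the separated molecules; unless something else is named they are given in electronic energy, in the gas phase, at B3LYP-D3(BJ)/def2-SVP. For the saddle point as optimised, the calculation gives a 19.1 kcal/mol barrier in electronic energy above the separated molecules at B3LYP-D3(BJ)/def2-SVP in the gas phase.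

Now for the single points. The first of them yields a 23.5 kcal/mol barrier in electronic energy above the separated molecules at M06-2X/def2-TZVP//B3LYP-D3(BJ)/def2-SVP in the gas phase. Two further levels share one functional and differ in basis set. With the first basis set, the step has a 22.3 kcal/mol barrier in electronic energy above the separated molecules at ωB97X-D/def2-SVP//B3LYP-D3(BJ)/def2-SVP in the gas phase. With the second, on the same geometries, the step shows a 24.5 kcal/mol barrier in electronic energy above the separated molecules at ωB97X-D/6-311+G(d,p)//B3LYP-D3(BJ)/def2-SVP in the gas phase.

Turn now from the saddle point to the product side, taking the levels in the same order. The step comes out with a -35.5 kcal/mol reaction energy in electronic energy between the separate, relaxed molecules of the two sides at B3LYP-D3(BJ)/def2-SVP in the gas phase. Next stands a -34.7 kcal/mol reaction energy in electronic energy between the separate, relaxed molecules of the two sides at M06-2X/def2-TZVP//B3LYP-D3(BJ)/def2-SVP in the gas phase. Then comes a -41.1 kcal/mol reaction energy in electronic energy between the separate, relaxed molecules of the two sides at ωB97X-D/def2-SVP//B3LYP-D3(BJ)/def2-SVP in the gas phase. The last entry is a -35.9 kcal/mol reaction energy in electronic energy between the separate, relaxed molecules of the two sides at ωB97X-D/6-311+G(d,p)//B3LYP-D3(BJ)/def2-SVP in the gas phase.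

Back at the saddle point, each single point can now be set against the level of the optimisation. Taking the first one again, going from B3LYP-D3(BJ)/def2-SVP to M06-2X/def2-TZVP//B3LYP-D3(BJ)/def2-SVP, in electronic energy in the gas phase, raises the barrier, counted from the separated molecules, by 4.4 kcal/mol. For the first of the two levels that share a functional, going from B3LYP-D3(BJ)/def2-SVP to ωB97X-D/def2-SVP//B3LYP-D3(BJ)/def2-SVP, in electronic energy in the gas phase, raises the barrier, counted from the separated molecules, by 3.2 kcal/mol. And for the second of them, going from B3LYP-D3(BJ)/def2-SVP to ωB97X-D/6-311+G(d,p)//B3LYP-D3(BJ)/def2-SVP, in electronic energy in the gas phase, raises the barrier, counted from the separated molecules, by 5.4 kcal/mol.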